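Bonds to make and break in `C/[N:1]=[N+:8](\C)[N-:5]C.c1cc([C:2]#[CH:9])co1>>C[N:1]1[N:8](C)[N:5](C)[C:2](c2ccoc2)=[CH:9]1`: N1-C9 forms, N5-C2 forms, and nothing breaks outright. As drawn, from left to right, this step is a 1,3-dipolar cycloaddition of an azimine to an alkyne.

The azimine is `C/[N:1]=[N+:8](\C)[N-:5]C`, a chain of three nitrogens, N1, N8 and N5, and every one of them carries a methyl group. N1 is double-bonded to N8. N8, the middle atom, is bonded to three atoms: N1, N5 and its methyl carbon. It has the formal plus charge, and N5 at the other end of the chain has the formal minus charge, so the two charges sit on neighbouring atoms and the molecule as a whole is uncharged.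

The alkyne is `[CH:9]#[C:2]c1ccoc1`, a terminal one: C2 and C9 are joined by a triple bond, C9 carries a hydrogen, and C2 carries a furan ring. That ring has five members, four carbons and one oxygen. The ring carbon attached to C2 is not bonded to the oxygen; one ring carbon stands between them. The furan ring is drawn the same on both sides of the arrow.

Note which end goes where: N1 bonds to C9, the hydrogen-bearing end of the alkyne, and N5 bonds to C2, the furan-bearing end. N8 gets no new partner. In the same step N1-N8 drops to a single bond and C9-C2 drops to a double bond. The product `C[N:1]1[CH:9]=[C:2](c2ccoc2)[N:5](C)[N:8]1C` has a new five-membered ring of N1, N8, N5, C2 and C9, with no formal charges left, a methyl group on each nitrogen, the furan ring on C2 and the hydrogen on C9.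

On geometries from B3LYP-D3(BJ)/def2-SVP throughout: electronic energies in the gas phase, with barriers from the separated molecules. -0.6 kcal/mol: by so much this step's barrier moves from M06-2X/def2-TZVP, 18.3 kcal/mol, to ωB97M-V/def2-TZVP, 17.7 kcal/mol. Over 255 steps of the class, computed alike, that change has a median of -0.9 kcal/mol; its middle eight tenths run from -1.7 kcal/mol to -0.2 kcal/mol: this step lies inside that span. The barrier at M06-2X/def2-TZVP with the class's median added came within 0.8 kcal/mol of the barrier at ωB97M-V/def2-TZVP in eight of ten or more of these steps: allow for as much on a next step of the class. For this step too the sum came within the allowance: 17.4 kcal/mol, 0.3 kcal/mol from its barrier at ωB97M-V/def2-TZVP.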